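Start with the groups that sit on the reacting atoms in `C[Si](C)(C)[N:8]=[N+:6]=[N-:5].Br[C:9]#[CH:7]>>C[Si](C)(C)[n:8]1[n:6][n:5][cH:7][c:9]1Br`. What do you have on the left? You have an azide whose N8 carries a trimethylsilyl group, and an alkyne whose C9 carries bromine while C7 carries hydrogen. The azide chain runs N8, N6, N5, with a formal positive charge drawn on N6 and a formal negative charge drawn on N5. N5 carries no group at all. Now look at the right-hand side. What has to happen to get there? Two bonds form: N8-C9 and N5-C7. Which end of the azide meets which end of the alkyne? Read the labels and you see that the nitrogen with the silyl group meets the carbon with the bromine, and the bare N5 meets C7, the carbon with the hydrogen. The trimethylsilyl group and the bromine therefore end up on neighbouring ring atoms in the product. That ring, as drawn, has five atoms: N8, N6, N5, C7 and C9. What about the bonds already there? C9-C7 is drawn triple on the left and stands as a ring bond on the right. N8-N6 and N6-N5 are drawn double on the left and are ring bonds on the right as well. Does anything leave? Nothing does: silicon stays on N8, bromine stays on C9, C7 keeps its hydrogen, and every atom of both molecules is found in the product. Both new bonds form in the same step, across one saddle point. At that saddle point the reacting atoms form a ring of five atoms. How high is the pass?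

Energies are electronic, at B3LYP-D3(BJ)/def2-SVP; the barrier is counted from the complex of the two partners; each number in a solvent rests on single points at the gas-phase geometries and is set against the gas phase; 0.5 kcal/mol or less counts as about the same. For this saddle point the calculation finds a barrier of 21.0 kcal/mol in the gas phase. In acetonitrile the conductor-like model raises the barrier by 0.7 kcal/mol and SMD lowers it by 0.2 kcal/mol: the second counts as about the same as in the gas phase. In toluene the conductor-like model raises the barrier by 0.4 kcal/mol and SMD lowers it by 0.6 kcal/mol: the first counts as about the same as in the gas phase. In the conductor-like model the barrier comes out about the same in acetonitrile and in toluene: 0.3 kcal/mol apart. By charge is meant the IAO charge. The labelled atoms are N8, N6 and N5 of the azide and C9 and C7 of the alkyne, and at them N8-C9 and N5-C7 form while N8-N6, N6-N5 and C9-C7, drawn as multiple bonds on the left, become ring bonds. The labelled atoms bear 0.28 e less charge, whatever its sign, at the transition state than at the reactant end of the path. In every 100 steps computed alike whose labelled atoms bear over 0.10 e less charge, signs aside, at the transition state, acetonitrile in the conductor-like model lowers the barrier in 31, raises it in 33 and leaves it about the same in 36: this step belongs to the 33 with the higher barrier; in SMD acetonitrile leaves this step's barrier about the same.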